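Student: How high is the barrier of this formyl shift, and how does the number depend on the level that is asked?

Let us begin with what the drawing shows. In `C=[C:8]=[CH:5][C:3](C)(N)[CH:9]=O`, C3 is a carbon with four different neighbours: a methyl group, an amino group, the aldehyde carbon C9 and the allene carbon C5. C5 bears one hydrogen and is doubly bonded to C8, the central carbon of the allene, which in turn is doubly bonded to a terminal methylene end. In the product `C=[C:8]([CH:9]=O)/[CH:5]=[C:3](/C)N` the aldehyde group sits on C8. The whole change reads `C=[C:8]=[CH:5][C:3](C)(N)[CH:9]=O>>C=[C:8]([CH:9]=O)/[CH:5]=[C:3](/C)N`.

Which bonds must change for that? C3-C9 breaks and C8-C9 forms, and the aldehyde group keeps its carbon-oxygen double bond throughout. C3-C5 rises to a double bond, and C8-C5 drops to a single bond. The methylene end stays doubly bonded to C8, and the methyl and amino groups stay on C3. At the saddle point the reacting atoms C3, C5, C8 and C9 form a ring of four atoms.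

The saddle point and the minima on both sides of it were optimised at B3LYP-D3(BJ)/def2-SVP; the other levels are single points on those structures. Two questions are open. What does going to each of the other levels do to the barrier? And how high is the barrier at each of them?

A convention comes before any energy: unless something else is named, an energy here is an electronic energy at B3LYP-D3(BJ)/def2-SVP in the gas phase, and a barrier is counted from the minimum at the reactant end of the path.

Now the shifts, one level after another. For the migrating aldehyde group, going from B3LYP-D3(BJ)/def2-SVP to M06-2X/def2-TZVP//B3LYP-D3(BJ)/def2-SVP, in electronic energy in the gas phase, raises the barrier, counted from the minimum at the reactant end of the path, by 4.4 kcal/mol. Next, going from B3LYP-D3(BJ)/def2-SVP to ωB97M-V/def2-TZVP//B3LYP-D3(BJ)/def2-SVP, in electronic energy in the gas phase, raises the barrier, counted from the minimum at the reactant end of the path, by 6.3 kcal/mol.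

With the shifts told, here are the barriers themselves in the same order of levels: keeping the structures of the saddle point and of the minima on both sides as B3LYP-D3(BJ)/def2-SVP gave them, the barrier in electronic energy above the minimum at the reactant end of the path in the gas phase is 48.4 kcal/mol at B3LYP-D3(BJ)/def2-SVP, 52.8 kcal/mol at M06-2X/def2-TZVP and 54.7 kcal/mol at ωB97M-V/def2-TZVP.

The energy from end to end is a separate matter. At the geometry's own level the calculation finds a reaction energy of -27.7 kcal/mol in electronic energy between the minima at the two ends of the path at B3LYP-D3(BJ)/def2-SVP in the gas phase. The first single point yields a reaction energy of -23.3 kcal/mol in electronic energy between the minima at the two ends of the path at M06-2X/def2-TZVP//B3LYP-D3(BJ)/def2-SVP in the gas phase. The remaining single point comes out as a reaction energy of -22.9 kcal/mol in electronic energy between the minima at the two ends of the path at ωB97M-V/def2-TZVP//B3LYP-D3(BJ)/def2-SVP in the gas phase.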